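The left side of `C[N+:1](C)([C@@H:6](c1ccccc1F)[CH:8]=[CH2:7])[O-:2]>>C[N:1](C)[O:2][CH2:7]/[CH:8]=[CH:6]/c1ccccc1F` reads best from N1 outward. N1 carries four groups, namely two methyl groups, the oxygen O2 and the carbon C6, and it bears a formal plus charge. O2 has no other bond and bears a formal minus charge. C6 is a stereocentre with three further substituents: one hydrogen, a benzene ring with a fluorine on the ring carbon next to the point of attachment, and a vinyl group made up of C8 and C7. C8 bears one hydrogen and is double-bonded to C7, the methylene end of the molecule.

The step drawn here, read from left to right, is a [2,3]-Meisenheimer rearrangement of an allylic amine oxide.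

Five atoms take part, and as drawn they lie in one chain: O2, N1, C6, C8, C7. O2 stands at one end of that chain and C7 at the other. C7-O2 forms, a new carbon-oxygen bond between the two ends. C6-N1 breaks, and C6 keeps its hydrogen and its fluorinated ring. C8-C6 rises to a double bond and C7-C8 drops to a single bond, all in the same step. The nitrogen-oxygen bond is drawn on both sides of the arrow, and the two methyl groups stay on N1 throughout. Each hydrogen also stays on the carbon that bore it.

The product `C[N:1](C)[O:2][CH2:7]/[CH:8]=[CH:6]/c1ccccc1F` is an open chain with neither formal charge left. Its N1 bears the two methyl groups and O2, and its O2 now links N1 to the methylene carbon C7. C6 is no longer a stereocentre: it is an alkene carbon bearing the fluorinated ring, and the new double bond is drawn trans.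

Counted from the reactant at its lowest located minimum; in this class one molecule passes through the saddle point; all at B3LYP-D3(BJ)/def2-SVP, geometries and harmonic frequencies too, as an ideal gas at 298.15 K and 1 atm. From electronic to Gibbs free energy a barrier adds three changes: zero-point energy, thermal enthalpy, and entropy times minus the temperature. In electronic energy 6.3 kcal/mol, in free energy 6.1 kcal/mol: this reaction's correction comes to -0.2 kcal/mol. Over 33 counted reactions of the class: a median of -0.9 kcal/mol, -1.8 kcal/mol to -0.3 kcal/mol for four in five; here it lies over that range. A margin of 0.9 kcal/mol around the electronic barrier less 0.9 kcal/mol took in at least four in five of these reactions: keep it for a further reaction. Here: 5.4 kcal/mol with the median correction, 6.1 kcal/mol by the calculation: 0.7 kcal/mol apart, inside the margin; the margin is the longer of that range's two sides from the median, so a reaction beyond the end nearer the median can still lie inside it. On the same geometries the more reliable ωB97M-V/def2-TZVP gives this step an electronic barrier of 15.7 kcal/mol.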